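How close can a forecast made from the drawn structures alone come to the computed transition state of this step?

Let us take it slowly, and begin with what the forecaster could see and what it could not. It had the structures, the bonds that change, the level and the medium, and it had no number of the calculation at all: no length, no energy, no charge. The drawing in front of it was this: `COC[C:7]#[CH:5].C[BH:4]C>>COC/[CH:7]=[CH:5]/[B:4](C)C`. As drawn, from left to right, this step is a hydroboration of an alkyne by a free monomeric borane, boron and hydrogen adding to one side over four centres. Partner A is `[CH:5]#[C:7]COC`, which bears C5 and C7, and partner B is `C[BH:4]C`, which bears B4 and H4.

Read the drawing atom by atom. C5 is the terminal carbon of the triple bond and carries a hydrogen. C7 is the inner carbon, and it carries the methoxymethyl group. B4 carries two methyl groups and H4. On the product side B4 sits on C5, the former H4 sits on C7, and C5-C7 is drawn as a double bond. So C5-B4 forms, C7-H4 forms, and B4-H4 breaks.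

The forecaster reasoned that the empty orbital on boron would engage the pi system of the triple bond. It reasoned that this attack of boron would come ahead of the hydride transfer. The forecaster concluded that the transition state should be early. It expected the methoxymethyl group on C7 to raise the barrier slightly. It guessed one figure for that barrier above the complex. The forecaster pictured B4-H4 as stretched beyond its equilibrium length. It expected C7-H4 to be still long at that point. It guessed a figure for each of these two lengths.

Now to the calculation, one quantity at a time, and the barrier comes first. One convention holds for the energies: unless something else is named, an energy here is an electronic energy at M06-2X/def2-TZVP on geometries from B3LYP-D3(BJ)/def2-SVP in the gas phase, and a barrier is counted from the complex of the two partners. For this step the calculation arrives at a 6.0 kcal/mol barrier in electronic energy above the complex of the two partners at M06-2X/def2-TZVP//B3LYP-D3(BJ)/def2-SVP in the gas phase. The blind forecast of 8.0 kcal/mol for the barrier in electronic energy above the complex of the two partners at M06-2X/def2-TZVP//B3LYP-D3(BJ)/def2-SVP in the gas phase was 2.0 kcal/mol too high, which counts as a hit.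

Turn next to the geometry of the saddle point, which carries a single imaginary frequency of 230i cm-1. As for what moves in that mode, of the stretching of the three forming and breaking bonds in the imaginary mode, C7-H4 makes up 77%. Start with the bond that has to break. The path opens with B4-H4 measuring 1.22 Å at the reactant end of the path and comes to B4-H4 measuring 1.24 Å at the transition state. The forecast of 1.33 Å for B4-H4 was 0.09 Å too long, which counts as a hit.

The new bond to hydrogen stands at the inner carbon. The optimised structure has C7-H4 measuring 1.94 Å, and then comes C7-H4 measuring 1.10 Å at the product end of the path. The blind forecast of 1.55 Å for C7-H4 at the transition state was 0.39 Å too short.

At the boron end, the saddle point has C5-B4 measuring 1.82 Å, and then comes C5-B4 measuring 1.56 Å at the product end of the path.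

What does it cost to bring the partners into this shape? The electronic distortion energy of partner A at B3LYP-D3(BJ)/def2-SVP in the gas phase, 4.9 kcal/mol, is smaller than that of partner B, 17.4 kcal/mol. Once in that shape, the two partners meet with an electronic interaction energy of -22.8 kcal/mol between the two distorted partners at the transition state at B3LYP-D3(BJ)/def2-SVP in the gas phase. The path as a whole comes out with a reaction energy of -45.3 kcal/mol in electronic energy between the minima at the two ends of the path at M06-2X/def2-TZVP//B3LYP-D3(BJ)/def2-SVP in the gas phase.

Which way does electron density go? The orbitals give a start: The gap from the HOMO of partner B to the LUMO of partner A at B3LYP-D3(BJ)/def2-SVP, 8.9 eV, is larger than the gap from the HOMO of partner A to the LUMO of partner B at B3LYP-D3(BJ)/def2-SVP, 6.6 eV. For the next quantities, by bond order is meant the Wiberg bond order in the IAO basis, by charge the IAO charge, at B3LYP-D3(BJ)/def2-SVP. Partner A has given up 0.25 e of charge at the transition state, and partner B has taken up 0.25 e of charge at the transition state. At boron itself, the path opens with B4 with a charge of 0.21 e at the reactant end of the path, and the saddle point has B4 with a charge of 0.02 e at the transition state.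

How far has each bond come? The saddle point shows C5-B4 with a bond order of 0.50, C7-H4 with a bond order of 0.08 and B4-H4 with a bond order of 0.80. In terms of progress, C5-B4 has made 46% of its change in bond order, C7-H4 has made 9% of its change in bond order, and B4-H4 has made 17% of its change in bond order. The three forming and breaking bonds have made 24% of their change in bond order on average. The blind forecast that the transition state would be early holds: the transition state is early.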